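Notes to self on the cycloaddition of `C=C/C=C/OC` with `C=C(Br)C=O`. Start with what sits where. In the diene `CO/[CH:8]=[CH:4]/[CH:1]=[CH2:9]` the methoxy group is on C8, one end of the four-carbon chain C8, C4, C1, C9; the other end, C9, is a plain methylene. In the second molecule `O=C[C:5](Br)=[CH2:6]` the carbon C5 carries both the bromine and the aldehyde group, and C6 is an unsubstituted methylene end.

Bond bookkeeping from the drawn product `CO[C@H:8]1[CH:4]=[CH:1][CH2:9][C@:5](Br)(C=O)[CH2:6]1`: C9-C5 forms and C8-C6 forms. C9-C1, C4-C8 and C5-C6 each drop to a single bond. C1-C4 rises to a double bond. So the methoxy-bearing carbon ends up bonded to the methylene end of the bromo aldehyde, and the carbon with bromine and aldehyde ends up bonded to the methylene end of the diene. The product is a cyclohexene with two stereocentres.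

At the saddle point the reacting atoms form a ring of six atoms, the diene is s-cis and the approach is exo. The saddle point and the minima on both sides were optimised at B3LYP-D3(BJ)/def2-SVP; every other level here is a single point on those structures.

Questions to keep in mind. How high is the barrier at the level of the geometries? What do the other two levels give, and which way does each shift go? What does the reaction energy look like at each?

Convention before any energy: what follows is electronic energy at B3LYP-D3(BJ)/def2-SVP in the gas phase wherever nothing else is named, with each barrier counted from the separated molecules. For the climb the calculation finds a barrier in electronic energy above the separated molecules at B3LYP-D3(BJ)/def2-SVP in the gas phase that comes to 12.1 kcal/mol. The step itself comes with a reaction energy in electronic energy between the separate, relaxed molecules of the two sides at B3LYP-D3(BJ)/def2-SVP in the gas phase that comes to -41.6 kcal/mol.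

Next, same name of functional, other basis set: the single points yield a barrier in electronic energy above the separated molecules at B3LYP-D3(BJ)/def2-TZVP//B3LYP-D3(BJ)/def2-SVP in the gas phase that comes to 15.9 kcal/mol. As for the shift, in electronic energy in the gas phase, the change from B3LYP-D3(BJ)/def2-SVP to B3LYP-D3(BJ)/def2-TZVP//B3LYP-D3(BJ)/def2-SVP raises the barrier, counted from the separated molecules, by 3.8 kcal/mol. Across the step this level has a reaction energy in electronic energy between the separate, relaxed molecules of the two sides at B3LYP-D3(BJ)/def2-TZVP//B3LYP-D3(BJ)/def2-SVP in the gas phase that comes to -34.7 kcal/mol.

Then the other level with the original basis set, where the computed result is a barrier in electronic energy above the separated molecules at PBE0-D3(BJ)/def2-SVP//B3LYP-D3(BJ)/def2-SVP in the gas phase that comes to 9.9 kcal/mol. Here in electronic energy in the gas phase, the change from B3LYP-D3(BJ)/def2-SVP to PBE0-D3(BJ)/def2-SVP//B3LYP-D3(BJ)/def2-SVP lowers the barrier, counted from the separated molecules, by 2.2 kcal/mol. Across the step the single points leave a reaction energy in electronic energy between the separate, relaxed molecules of the two sides at PBE0-D3(BJ)/def2-SVP//B3LYP-D3(BJ)/def2-SVP in the gas phase that comes to -50.5 kcal/mol. Outside that comparison, ωB97M-V/def2-TZVP, which benchmarks usually find more accurate, gives this step a barrier of 18.5 kcal/mol and a reaction energy of -43.8 kcal/mol on the same geometries.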